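`C[CH:2]([CH3:7])[C@@:9](C)(N)[OH:4]`

The ring of four atoms in which the bonds change runs C2, C7, C9, O4 and back to C2. The reaction as drawn is `C[CH:2]([CH3:7])[C@@:9](C)(N)[OH:4]>>C[C@H:2]([OH:4])[C:9](C)(N)[CH3:7]`. In the reactant, C2 carries an unlabelled methyl group and the methyl group C7, and it is joined to C9; C9 also carries a methyl group, an amino group and the hydroxyl oxygen O4. In the product, O4 stands on C2 and C7 stands on C9, and C9 now bears two methyl groups beside its amino group. The stereocentre of the reactant is C9, that of the product is C2. C2 and C9 stay bonded to each other on both sides of the arrow. Of the four sides of the ring, C9-C7 and C2-O4 form, while C2-C7 and C9-O4 break. A methyl group and a hydroxyl group thus trade places between two neighbouring carbons. What the drawing leaves open is how high the barrier stands, where the transition state lies on the path and in what sequence the four bonds change.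

In what follows, barriers are counted from the minimum at the reactant end of the path; unless something else is named they are given in electronic energy, in the gas phase, at B3LYP-D3(BJ)/def2-SVP. For the bonds, by bond order is meant the Wiberg bond order in the IAO basis, by charge the IAO charge.

The atoms to watch are C2 and C9, each with its two partners in the ring, C7 and O4. Around these two carbons, at 51% of the stretch of the path in which the bonds change the electronic energy at B3LYP-D3(BJ)/def2-SVP in the gas phase is 94.9 kcal/mol above the minimum at the reactant end of the path, with C9-C7 at 2.32 Å (bond order 0.14), C2-O4 at 2.12 Å (0.19), C2-C7 at 2.06 Å (0.54), C9-O4 at 2.25 Å (0.19).

Where does the transition state lie? The transition state comes at 57% of the stretch of the path in which the bonds change. Over the ring of C2, C7, C9 and O4, the four forming and breaking bonds have made 52% of their change in bond order at the transition state, on average: by that measure (under 40% early, over 60% late) it is central; where it lies on the way, in per cent of the stretch, is another measure. In the calculation, the climb to the saddle point comes out as a 97.3 kcal/mol barrier in electronic energy above the minimum at the reactant end of the path at B3LYP-D3(BJ)/def2-SVP in the gas phase. Beside it stands a 99.5 kcal/mol barrier in electronic energy above the minimum at the reactant end of the path at ωB97M-V/def2-TZVP//B3LYP-D3(BJ)/def2-SVP in the gas phase.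

And do the four bonds change together or one after the other? Along the path C9-O4 changes before C9-C7, and along the path C9-O4 changes before C2-O4.

Where on the path does each bond reach the midpoint of its change? For the two bonds that break, C9-O4 reaches half of its change at 31% of the stretch of the path in which the bonds change, and C2-C7 reaches half of its change at 52% of that stretch. For the two bonds that form, C2-O4 reaches half of its change at 66% of that stretch, and C9-C7 reaches half of its change at 70% of that stretch.

The pairs to look at next are C2 with O4 and C9 with C7. For these pairs, at 99% of the stretch of the path in which the bonds change the electronic energy at B3LYP-D3(BJ)/def2-SVP in the gas phase is 40.1 kcal/mol above the minimum at the reactant end of the path, with C9-C7 at 1.89 Å (bond order 0.85), C2-O4 at 1.55 Å (0.89), C2-C7 at 2.49 Å (0.02), C9-O4 at 2.43 Å (0.02). The point at 99% of that stretch is not the path's end: its energy stands 34.6 kcal/mol above the minimum at the product end of the path. The step carries a reaction energy of 5.5 kcal/mol in electronic energy between the minima at the two ends of the path at B3LYP-D3(BJ)/def2-SVP in the gas phase.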